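Both reactants are four-membered rings: `C[Si](C)(C)[C@@H:6]1[C:1](=O)[CH:4]=[C:5]1C(F)(F)F` carries a trimethylsilyl group and `O=[C:1]1[CH:4]=[C:5](C(F)(F)F)[C@@H:6]1Oc1ccccc1` a phenoxy group. In each ring C1 is the carbonyl carbon, C4 and C5 share the ring double bond, and C5 bears a trifluoromethyl group. C6 is joined to C1 and C5, holds one hydrogen and bears the group that varies. In the step, C1-C6 breaks, C1-C4 and C5-C6 each rise to a double bond, and C4-C5 drops to a single bond. The ring opens, so each product is an open-chain ketene. The one change thus sits on an atom that loses a bond.

From the structures alone, the forecaster reasoned that the breaking bond would act as an acceptor. It expected a group on C6 to lower the barrier by pushing electron density into that bond. The forecaster thought that the oxygen lone pair of the phenoxy group would do this directly. The forecaster thought that the carbon-silicon bond of the trimethylsilyl group would do it more weakly. The forecaster expected the phenoxy member to have the lower barrier, and it guessed a size for the gap between the two.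

Barriers are counted from the reactant at its lowest located minimum; unless something else is named they are given in electronic energy, in the gas phase, at ωB97M-V/def2-TZVP//B3LYP-D3(BJ)/def2-SVP. The blind forecast that the phenoxy member would have the lower barrier holds: the barrier in electronic energy above the reactant at its lowest located minimum at ωB97M-V/def2-TZVP//B3LYP-D3(BJ)/def2-SVP in the gas phase for the phenoxy member, 24.6 kcal/mol, is lower than that for the trimethylsilyl member, 28.9 kcal/mol. On the size of the separation, the blind forecast of 3.0 kcal/mol for the gap by which the phenoxy member would lie below the other, both barriers taken in electronic energy above the reactant at its lowest located minimum at ωB97M-V/def2-TZVP//B3LYP-D3(BJ)/def2-SVP in the gas phase, came out 1.3 kcal/mol too small, which counts as a hit. With the trimethylsilyl group exchanged for the phenoxy group on C6, the barrier in electronic energy above the reactant at its lowest located minimum at ωB97M-V/def2-TZVP//B3LYP-D3(BJ)/def2-SVP in the gas phase of the phenoxy member lies 4.3 kcal/mol below that of the trimethylsilyl member.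

The bond to ask about is C1-C6, the one that C6 loses. The bond orders are of Wiberg's kind, in the IAO basis, at B3LYP-D3(BJ)/def2-SVP. At the saddle points, the share of its change in bond order that C1-C6 has made at the transition state of the trimethylsilyl member, 56%, and that at the transition state of the phenoxy member, 56%, are about the same. In distance, C1-C6 at the transition state of the phenoxy member, 2.07 Å, is shorter than that bond at the transition state of the trimethylsilyl member, 2.12 Å. Along the path, the transition state is central in both members. As for where the step ends, the reaction energy in electronic energy between the separate, relaxed molecules of the two sides at ωB97M-V/def2-TZVP//B3LYP-D3(BJ)/def2-SVP in the gas phase for the phenoxy member, -3.6 kcal/mol, is lower than that for the trimethylsilyl member, -1.1 kcal/mol. Finally, a second pair of barriers stands beside the first: the barrier in electronic energy above the reactant at its lowest located minimum at B3LYP-D3(BJ)/def2-SVP in the gas phase for the phenoxy member, 21.1 kcal/mol, is lower than that for the trimethylsilyl member, 25.5 kcal/mol.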